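In `c1cc([C:5](/[CH:3]=[CH:1]\[CH:7]=[CH2:9])=[O:8])ccn1>>c1cc([C:5]2=[CH:3][CH:1]=[CH:7][CH2:9][O:8]2)ccn1`, which bonds have to be made and broken, and what do I allow for on the barrier of a next step like this one?

Start with the one bond that has to be made: C9-O8, between the methylene carbon at the end of the chain and the carbonyl oxygen. No pair of bonded atoms comes apart in this step. Five further bonds stay in place and change their order. The step drawn here, read from left to right, is a 6 pi electrocyclic ring closure.

Now read the reactant as drawn. It holds an open chain of six atoms: O8, C5, C3, C1, C7, C9. Three double bonds lie along that chain, between O8 and C5, between C3 and C1, and between C7 and C9, and the single bonds C3-C5 and C7-C1 link them. The double bond between C3 and C1 is drawn cis, with C5 and C7 on the same side of it. C5 carries the carbonyl oxygen and a pyridine ring, joined through the ring carbon opposite the ring nitrogen. C3, C1 and C7 each bear one hydrogen, and C9 bears two.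

Follow the chain for the order changes. C5-O8 drops to a single bond. C3-C5 rises to a double bond. C1-C3 drops to a single bond. C7-C1 rises to a double bond. C9-C7 drops to a single bond.

What is new in the product is a six-membered ring closed through oxygen, with O8 now an ether oxygen between C5 and C9, C9 a saturated methylene carbon, and the pyridine ring still on C5.

On geometries from B3LYP-D3(BJ)/def2-SVP throughout: electronic energies in the gas phase, with barriers from the reactant at its lowest located minimum.

The barrier of this step: 20.8 kcal/mol at B3LYP-D3(BJ)/def2-SVP; 20.9 kcal/mol at B3LYP-D3(BJ)/def2-TZVP; the move, +0.1 kcal/mol.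

The class's own record, 171 steps computed alike: a median move of +0.6 kcal/mol, eight of ten from +0.1 kcal/mol to +1.0 kcal/mol: this step lies at the lower edge of that span.

For a next step of this class computed alike: add the class's median to the barrier at B3LYP-D3(BJ)/def2-SVP and allow for 0.5 kcal/mol: so near the sum came to the barrier at B3LYP-D3(BJ)/def2-TZVP in eight of ten or more of these steps.

On this step itself 20.8 kcal/mol with the median added gives 21.4 kcal/mol, 0.5 kcal/mol from the 20.9 kcal/mol at B3LYP-D3(BJ)/def2-TZVP: within that allowance.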